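You ask: what does this step do to its atoms, and how far does its barrier depend on the way the energy is calculated?

Begin with the groups on the reacting atoms, in the step as drawn: `N[C:8](=O)[N:5](O)N[CH:6]=[O:7]>>N[C:8](=O)[O:7][CH:6]1N[N:5]1O`. Its class: steps of two public data sets, computed anew, in which bonds between the same elements form, break and change their order in the same pattern.

Take the left side slowly. It is one open chain, with no ring anywhere. N5 carries three groups: a hydroxyl group, the carbonyl carbon C8, and an unlabelled nitrogen that bears one hydrogen. C8 bears an amino group and a carbonyl oxygen, and neither of these is a reacting atom. The unlabelled nitrogen leads on to C6, which is the carbon of a formyl group: it bears one hydrogen and a double bond to O7. Along the chain, N5 and C6 have one atom between them. C8 and O7 have three atoms between them: N5, the unlabelled nitrogen and C6. The right side holds the same atoms, so this is one molecule turning into an isomer.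

Now the changes. Two bonds form and one breaks, and one more changes its order. N5-C6 forms. C8-O7 forms. N5-C8 breaks. C6-O7 drops to a single bond. The carbonyl unit around C8 thus changes partners, from N5 to O7. At the saddle point, N5, C6, O7 and C8 form a ring of four atoms.

New in the product is a ring of three atoms, made of C6, N5 and the unlabelled nitrogen. C6 now bears O7 as well, and O7 links this ring to C8.

The geometries come from B3LYP-D3(BJ)/def2-SVP; the barriers, electronic energies in the gas phase, count from the minimum at the reactant end of the path. +0.2 kcal/mol: by so much this step's barrier moves from M06-2X/def2-TZVP, 70.5 kcal/mol, to ωB97M-V/def2-TZVP, 70.7 kcal/mol. For that change the class's median is -0.6 kcal/mol over 96 steps computed alike; eight of ten lie between -2.4 kcal/mol and +0.5 kcal/mol; this step lies inside that span. What to allow for on a next step of this class computed alike: 1.8 kcal/mol around the barrier at M06-2X/def2-TZVP with the class's median added, as in eight of ten or more of these steps. This step's own sum, 69.9 kcal/mol, misses its barrier at ωB97M-V/def2-TZVP by 0.8 kcal/mol: within the allowance; taken as it is, the barrier at M06-2X/def2-TZVP misses that at ωB97M-V/def2-TZVP by 0.2 kcal/mol; this step is one of the 96 steps counted.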